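Start with what sits on the reacting atoms. The ring of `C[c:3]1[n:1][n:10][cH:6][n:4][n:2]1` has six atoms, four of them nitrogen and two of them carbon. C3 carries a methyl group, and C6 carries a hydrogen. As drawn, C3 and C6 stand opposite each other, with N1 and N10 on one side of the ring and N2 and N4 on the other. In `[CH2:11]=[C:8](C)C`, C8 carries two methyl groups, and C11 is a methylene end. The product is `C[C:8]1(C)[CH2:11][C@H:6]2[N:4]=[N:2][C@:3]1(C)[N:1]=[N:10]2`. Between these drawings, C3-C8 forms and C6-C11 forms, so the alkene bridges the two ring carbons. C8-C11 drops to a single bond. N1-N10 and N2-N4 each rise to a double bond, and the four ring bonds C3-N1, C3-N2, N4-C6 and N10-C6 drop to single bonds.

From these structures the forecaster reasoned that electrons would flow out of the alkene into the ring. It thought that C6 should be the more exposed and more electron-poor ring carbon, and that the methyl group should shield C3. The forecaster expected C11 to be the nucleophilic end, with C8 carrying the partial positive charge. The contact between C6 and C11 should therefore come first, and C3-C8 should lag behind. The forecaster pictured one single stage with no intermediate, and it reasoned that a zwitterion would be poorly stabilized. The forecaster expected a strongly downhill reaction, and it argued that the transition state should lie early with both new bonds still long. It reasoned that the methyl groups of the alkene should ease the climb, and that the ring methyl should resist it.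

Now follow the path. Barriers are counted from the complex of the two partners; unless something else is named they are given in electronic energy, in the gas phase, at B3LYP-D3(BJ)/def2-SVP. Charges are IAO charges and bond orders are Wiberg bond orders in the IAO basis. The two gaps to watch run between the ring carbons and the alkene carbons. 1% into the stretch of the path in which the bonds change, the electronic energy at B3LYP-D3(BJ)/def2-SVP in the gas phase stands at 6.3 kcal/mol above the complex of the two partners; C3-C8 is 2.82 Å long (bond order 0.04), C6-C11 is 2.56 Å long (0.07). Next come the same two gaps at the top of the climb. 48% into that stretch the energy stands at 17.1 kcal/mol; C3-C8 is 2.38 Å long (bond order 0.27), C6-C11 is 2.00 Å long (0.45).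

How high is the step, then? The calculation gives a barrier of 17.1 kcal/mol in electronic energy above the complex of the two partners at B3LYP-D3(BJ)/def2-SVP in the gas phase. Beside it stands a barrier of 20.2 kcal/mol in electronic energy above the complex of the two partners at ωB97M-V/def2-TZVP//B3LYP-D3(BJ)/def2-SVP in the gas phase. The blind forecast of 19.0 kcal/mol for the barrier in electronic energy above the complex of the two partners at B3LYP-D3(BJ)/def2-SVP in the gas phase came out 1.9 kcal/mol too high, which counts as a hit.

Where along the path does the top stand? The transition state comes at 48% of the stretch of the path in which the bonds change. The blind forecast that the transition state would be early holds: judged by how far the bond changes have come, the transition state is early.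

How do the two new bonds stand against each other at that point? C6-C11 is further along than C3-C8 at the transition state. Follow each of them on past the top. C6-C11 is half changed at 50% of the stretch of the path in which the bonds change, and C3-C8 is half changed at 65% of that stretch. On the sequence of the two, the blind forecast that C6-C11 would change before C3-C8 along the path has the numbers leaning for it: they put C6-C11 ahead, though not by enough on every measure for a firm call. The shape of the whole path comes last. The forecast that the path would run in one stage holds: along the path the bonds change in one stage.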